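`O=C(C(F)(F)F)[C:8]#[N+:3][S-:2].C1C[C:6](=[O:1])CCO1`

C8-O1 and S2-C6 are the two bonds to be made in this reaction, and no bond has to be broken outright: `O=C(C(F)(F)F)[C:8]#[N+:3][S-:2].C1C[C:6](=[O:1])CCO1>>O=C(C(F)(F)F)[C:8]1=[N:3][S:2][C:6]2(CCOCC2)[O:1]1`. As drawn, from left to right, this step is a 1,3-dipolar cycloaddition of a nitrile sulfide to a carbonyl group. The left side holds two molecules. The nitrile sulfide is a chain of three atoms, C8, N3 and S2, with a triple bond between C8 and N3, a formal plus charge on N3 and a formal minus charge on S2. Its carbon end, C8, carries a trifluoroacetyl group, a ketone carbonyl that bears a trifluoromethyl group. The other molecule is a six-membered cyclic ketone with an ether oxygen in the ring, across from the carbonyl carbon C6. C6 is double-bonded to O1 and bears no hydrogen. The right side is one molecule. Each new bond joins one end of the chain to one atom of the carbonyl group: C8 to O1 and S2 to C6. A five-membered ring closes through C8, N3, S2, C6 and O1. O1-C6 drops to a single bond, and C8-N3, triple on the left, is a double bond in that ring. N3 and S2 are drawn with no formal charge on the right. C6 is now a spiro carbon, shared by the five-membered ring and the six-membered ring of the ketone. The geometries, the harmonic frequencies and the energies all come from one level, B3LYP-D3(BJ)/def2-SVP in the gas phase; the class is one in which two molecules become one; the two reaction energies told here are taken between the separate, relaxed molecules of the two sides, as the product side's energy less the reactant side's. The correction of this step is +3.0 kcal/mol: its reaction energy is -34.8 kcal/mol in electronic energy and -31.8 kcal/mol with zero-point energy. Every vibration keeps some energy even at absolute zero, its zero-point energy; one molecule made from two has more vibrations than the two had together. Class aside, over 22,029 computed steps in which two molecules become one, none larger than 28 non-hydrogen atoms, the median of the corrections is +4.5 kcal/mol and four in five fall between +3.4 kcal/mol and +5.6 kcal/mol; so a step of no known class is estimated by its electronic reaction energy plus 4.5 kcal/mol, with 1.1 kcal/mol as the margin. That margin comes from the classes counted, most of them cycloadditions, and holds less often outside them. Counting this class alone, 63 steps give a median correction of +3.7 kcal/mol, four in five between +3.1 kcal/mol and +4.6 kcal/mol; this step lies under that range. For a further step of the class: add 3.7 kcal/mol to its electronic reaction energy to obtain the one with zero-point energy; margin 0.9 kcal/mol (how far that range reaches from its median); such a margin covers the correction alone and says nothing of how accurate either reaction energy is. On this step the coarser rule gives -30.3 kcal/mol against -31.8 kcal/mol computed: 1.5 kcal/mol apart, outside the coarser rule's margin of 1.1 kcal/mol. The class's rule, worked likewise: -34.8 kcal/mol plus 3.7 kcal/mol gives -31.1 kcal/mol, 0.7 kcal/mol from the computed -31.8 kcal/mol, inside the class's margin of 0.9 kcal/mol; of the two the class's rule lands nearer; since the class's margin is the longer side of the class's range, a step beyond the end nearer the median can still lie inside that margin. On the same geometries the more reliable ωB97M-V/def2-TZVP gives this step an electronic reaction energy of -44.3 kcal/mol.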